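I start with what is drawn. The reactant is `C=CC[C@H](C=C)[Si](C)(C)C`, with labels `C[Si](C)(C)[C@H:4]([CH2:1][CH:2]=[CH2:9])[CH:3]=[CH2:7]`. C4 carries the trimethylsilyl group, one hydrogen, the vinyl group that begins at C3, and the methylene C1. C1 is joined to C2, and C2 is double-bonded to the terminal methylene C9. C3 is double-bonded to the terminal methylene C7. Two alkene ends, C9 and C7, with four atoms between them along the chain.

Now the product, `C[Si](C)(C)/[CH:4]=[CH:3]\[CH2:7][CH2:9][CH:2]=[CH2:1]`. C9-C7 forms. C1-C4 breaks. C2-C1 rises to a double bond. C4-C3 rises to a double bond. C9-C2 drops to a single bond. C3-C7 drops to a single bond. The silyl group ends on an alkene carbon, C4. Six atoms take part, and at the transition state they form a ring of six in a chair shape.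

One saddle point, then. How high does it stand? And how does the answer depend on the kind of energy I quote?

I fix the convention: the level is ωB97M-V/def2-TZVP//B3LYP-D3(BJ)/def2-SVP in the gas phase and the energies are given in electronic energy, unless something else is named; a barrier is counted from the reactant at its lowest located minimum.

The calculation gives a barrier of 38.9 kcal/mol in electronic energy above the reactant at its lowest located minimum at ωB97M-V/def2-TZVP//B3LYP-D3(BJ)/def2-SVP in the gas phase. That is my starting figure.

I go on one kind at a time. By the calculation, going from electronic energy to electronic energy with zero-point energy moves the barrier by 0.3 kcal/mol, which counts as about the same.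

I pause for one definition. The enthalpy of activation is the enthalpy of the transition state above that of the reactant, that is, the electronic energy gap with zero-point and thermal terms added on both sides. By the calculation, going from electronic energy to enthalpy lowers the barrier by 1.2 kcal/mol. The calculation puts this step at a barrier of 37.7 kcal/mol in enthalpy above the reactant at its lowest located minimum at ωB97M-V/def2-TZVP//B3LYP-D3(BJ)/def2-SVP in the gas phase.

I move on again. By the calculation, going from electronic energy to free energy (harmonic, 1 atm) raises the barrier by 1.8 kcal/mol.

What does the treatment of the low modes do? In the calculation, going from electronic energy to free energy (low modes after Grimme, 1 atm) raises the barrier by 1.1 kcal/mol. This gives a barrier of 40.0 kcal/mol in free energy (low modes after Grimme, 1 atm) above the reactant at its lowest located minimum at ωB97M-V/def2-TZVP//B3LYP-D3(BJ)/def2-SVP in the gas phase.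

What is left is the standard state. One molecule goes in and one comes out. The calculation gives a barrier of 40.7 kcal/mol in free energy (harmonic, 1 M) above the reactant at its lowest located minimum at ωB97M-V/def2-TZVP//B3LYP-D3(BJ)/def2-SVP in the gas phase.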